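The forecaster saw the drawn structures, the bonds that change and what was asked, and it saw no number from the calculation. A chemist gets the same view from this drawing: `[H]/N=C1\N[C@@]2(c3ccc(C#N)s3)CN(c3nc(C)c(F)c([S@@:3]([CH2:8][CH:7]=[CH2:5])=[O:2])n3)C[C@H]2C(=O)N1C>>C1(=N/[H])/N[C@@]2([C@H](C(N1C)=O)CN(C2)c1nc(c(F)c(n1)[S:3][O:2][CH2:5][CH:7]=[CH2:8])C)c1sc(cc1)C#N`

In the reactant, S3 sits on a fluorinated pyrimidine ring and carries O2 and the allyl chain through C8. In the product, O2 stands between S3 and C5. C5-O2 forms and C8-S3 breaks. C7-C8 becomes double, while C5-C7 becomes a single bond and S3-O2 becomes a single bond.

The reaction is a [2,3]-sigmatropic shift of an allyl sulfoxide.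

The forecaster judged the carbon-sulfur bond weak and the sulfoxide oxygen a good internal nucleophile. That pair was thought to keep the barrier down. The forecaster thought the electron-poor ring on sulfur should help C8-S3 to leave and should lower the barrier slightly. It thought the amino substituent on that ring should temper the effect. The far-off bicyclic guanidine and thiophene parts should have little direct influence in the gas phase. For the transition state, the forecaster expected C8-S3 to stretch given the larger radius of sulfur. It expected C5-O2 to lie inside a van der Waals contact and to remain far from a complete bond.

The structures and energies stem from a neural network potential, OrbMol v2.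

For the energies, counting starts at the minimum at the start of the path, in gas-phase electronic energy.

The step comes out with a barrier of 21.5 kcal/mol. The blind guess of 21.0 kcal/mol for the barrier ended up 0.5 kcal/mol too low. The barrier is that of one starting conformer.

The energy balance of the step is a reaction energy that comes to -5.3 kcal/mol from start to end of the path.

Now to the bonds themselves. GFN2-xTB yielded the Wiberg bond orders.

The saddle point has S3-O2 with a bond order of 1.64 in the transition structure, C7-C8 with a bond order of 1.48 and C5-C7 with a bond order of 1.47. The two bonds drawn as forming and breaking come out with C8-S3 with a bond order of 0.37 and C5-O2 with a bond order of 0.32.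

A chemist reading the geometry turns next to the distances. The reactant has a C8-S3 length of 1.84 Å at the path's reactant end, and the saddle point has a C8-S3 separation of 2.39 Å at the transition state. The guess of 2.38 Å for C8-S3 proved 0.01 Å too short.

On the new carbon-oxygen bond, the product has C5-O2 measuring 1.45 Å at the path's end, and the saddle point has C5-O2 of length 2.04 Å in the transition state. The guess of 2.10 Å for C5-O2 ended up 0.06 Å too long. The potential imitates ωB97M-V with def2-TZVPD. To agree with DFT on similar steps, the energy of the saddle point was lowered by three tenths of a kcal/mol. The gas-phase reaction energy does not settle the direction: in solution an allylic sulfoxide is usually more stable than its sulfenate, though less so with an electron-poor ring on sulfur.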